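`[CH:9]#[N+:1][CH2-:7].CC/[CH:4]=[CH:2]/[N+](=O)[O-]>>CC[C@@H:4]1[CH2:7][N:1]=[CH:9][C@H:2]1[N+](=O)[O-]`

`[CH:9]#[N+:1][CH2-:7].CO/[CH:4]=[CH:2]/[N+](=O)[O-]>>CO[C@H:4]1[CH2:7][N:1]=[CH:9][C@@H:2]1[N+](=O)[O-]`

The two reactions drawn here belong to one class: read from left to right, each is a 1,3-dipolar cycloaddition of a nitrile ylide to an alkene.

The single change between the two structures is the group on C4: an ethyl group in the ethyl member, and a methoxy group, bound through its oxygen, in the methoxy member. All remaining atoms are common to both reactions. One partner is the same molecule in each, the nitrile ylide, a three-atom chain in which C9 bears one hydrogen, N1 carries the formal positive charge and the methylene end C7 carries the formal negative charge. The other partner is a nitroalkene, whose double bond joins C2, the carbon bearing the nitro group, to C4. In each reaction two new bonds form, C9-C2 and C7-C4, and no bond breaks as drawn. C2-C4 drops to a single bond, and N1-C9 drops from a triple to a double bond. The varied group stands directly on a reacting atom: C4 is one end of the alkene and takes up the new bond to C7. Each product is a five-membered ring of four carbons and one nitrogen, with a carbon-nitrogen double bond in the ring. The nitro group stands on C2 and the varied group on C4, two neighbouring ring atoms.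

Electronic energy and the gas phase apply to every barrier here; the two barriers have the same kind of zero: the separated molecules; a gap is called only where it is larger than 1.0 kcal/mol; the geometries come from B3LYP-D3(BJ)/def2-SVP for both levels. The barriers at M06-2X/def2-TZVP are 2.7 kcal/mol for the ethyl member and 6.7 kcal/mol for the methoxy member, a gap of 4.0 kcal/mol with the ethyl member as the lower. The ethyl member's barrier stands at 2.9 kcal/mol and the methoxy member's at 7.2 kcal/mol at ωB97M-V/def2-TZVP, a gap of 4.3 kcal/mol with the ethyl member as the lower. Between M06-2X/def2-TZVP and ωB97M-V/def2-TZVP the two barriers move by +0.2 kcal/mol (the ethyl member) and +0.5 kcal/mol (the methoxy member); with its sign, as the methoxy member's barrier less the ethyl member's, the gap reads +4.0 kcal/mol and then +4.3 kcal/mol: a move of 0.3 kcal/mol. Taking the counted pairs of the class together, 72 pairs of 93 reactions, the sizes of the moves have these medians: 0.3 kcal/mol for a barrier, 0.2 kcal/mol for a gap; for eight of ten gaps the move is 0.4 kcal/mol or less; counted over the 62 pairs whose gap is called at M06-2X/def2-TZVP: the same order at ωB97M-V/def2-TZVP in 59, the other order in none, too close to call in 3; this pair is one of those counted. As for a further pair of this class, take the gap at M06-2X/def2-TZVP as the estimate of the gap at ωB97M-V/def2-TZVP, usually to within 0.4 kcal/mol; the barriers themselves move somewhat further: 0.3 kcal/mol in the median against 0.2 kcal/mol, less than twice as far; what is counted is what the change of level does to a pair's gap, not the error of either level. This pair's own move of the gap, 0.3 kcal/mol, lies within the 0.4 kcal/mol that covers eight cases of ten; the pair's order holds: the ethyl member has the lower barrier at M06-2X/def2-TZVP and at ωB97M-V/def2-TZVP.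

How often such an estimate holds was counted on some computed cases of the class; for further cases it may hold less often.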